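Which bonds have to be made in `[N-:6]=[N+:3]=[O:8].C[C:9]#[C:1]c1cccnc1>>C[c:9]1[n:6][n:3][o:8][c:1]1-c1cccnc1`, and what barrier does the calculation find for this step? As drawn, from left to right, this step is a 1,3-dipolar cycloaddition of nitrous oxide to an alkyne.

Two bonds form: O8-C1 joins the oxygen of nitrous oxide to one alkyne carbon, and N6-C9 joins the terminal nitrogen to the other. Nitrous oxide is a chain of three atoms, with N3 in the centre, O8 at one terminus and N6 at the other. It is drawn with the double bonds O8-N3 and N3-N6, a positive formal charge on N3 and a negative formal charge on N6. The alkyne is drawn with the triple bond C1-C9. A methyl group stands on C9, and a pyridine ring stands on C1, joined through a ring carbon that has one carbon between it and the ring nitrogen. The product is a five-membered ring in which N3 lies between N6 and O8, and the atoms C1 and C9 stand next to each other. The product is drawn with no formal charges.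

Every barrier here is an electronic energy at B3LYP-D3(BJ)/def2-SVP; barriers are heights above the separated molecules; the geometries are those optimised in the gas phase, and a solvent model enters by single-point energies on them. From the gas phase to a conductor-like polarizable continuum model of toluene this step's barrier goes from 24.5 kcal/mol to 25.6 kcal/mol, and the shift is +1.1 kcal/mol. Looking at all 99 counted steps of this class, the same change of medium shifts the barrier by +1.0 kcal/mol in the median, and by +0.8 kcal/mol to +1.3 kcal/mol in eight of ten; this step is one of the counted; it lies within that span. As for a further step of this class, to get the barrier in the conductor-like model of toluene, add 1.0 kcal/mol to the one in the gas phase; the margin that goes with the estimate is 0.3 kcal/mol, the farthest that the span runs from its median; what the margin covers is the shift's spread among the counted steps, not a model's error. For the step at hand, 24.5 kcal/mol plus 1.0 kcal/mol gives 25.5 kcal/mol; in the conductor-like model of toluene the calculation finds 25.6 kcal/mol, so that 0.1 kcal/mol lies between the two, inside the margin; without the 1.0 kcal/mol of the rule the gap is 1.1 kcal/mol.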